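Notes on this one, for later use. Start at the reactant end of the path, before any bond has started to change: two separate molecules stand there, `c1ccc([C:1]([CH:5]=[C:3]=[O:9])=[O:4])cc1` and `FC(F)(F)[CH:2]=[O:8]`, and the other end of the path is `FC(F)(F)[C@H:2]1[O:4][C:1](c2ccccc2)=[CH:5][C:3](=[O:9])[O:8]1`.

The step drawn here, read from left to right, is a [4+2] cycloaddition of an alpha-oxoketene with a carbonyl compound to a 1,3-dioxin-4-one.

Walk along the alpha-oxoketene from the phenyl ring. The phenyl ring sits on C1. C1 carries the carbonyl oxygen O4 and is joined by a single bond to C5. C5 bears one hydrogen and is double-bonded to C3, and C3 is double-bonded to O9. C3 has no substituent beyond C5 and O9. So the four atoms O4, C1, C5 and C3 form one continuous chain, with O9 on its carbon end.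

Now the carbonyl compound, which is an aldehyde. C2 bears one hydrogen and the trifluoromethyl group, and it is double-bonded to O8. The two atoms C2 and O8 are all that this partner brings to the new ring. The trifluoromethyl group and the hydrogen stay on C2 as substituents.

Which bonds have to change? Two bonds form: O4-C2 joins the carbonyl oxygen of the alpha-oxoketene to the aldehyde carbon, and C3-O8 joins the central ketene carbon to the aldehyde oxygen. Nothing on the list breaks outright. The rest is a shift of bond orders along the chain: O4-C1 drops to a single bond, C1-C5 rises to a double bond, C5-C3 drops to a single bond, and C2-O8 drops to a single bond. As drawn, C3 carries a double bond to O9 at both ends of the path.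

The product holds a six-membered ring with two oxygens in it. Going round it: C2, O4, C1, C5, C3, O8, and back to C2. The phenyl ring stays on C1, now a ring carbon of the double bond C1-C5, and the hydrogen stays on C5. C3 is now a carbonyl carbon, with O9 outside the ring. C2 stands between the two ring oxygens, O4 and O8, with its hydrogen and its trifluoromethyl group, and it is drawn with one defined configuration. O4 lies between the phenyl-bearing C1 and the trifluoromethyl-bearing C2.

How far have O4-C2 and C3-O8 come at the saddle point?

Energies are electronic, at B3LYP-D3(BJ)/def2-SVP in the gas phase, counted from the complex of the two partners; how far a bond has come means the share made of its change in Wiberg bond order between the path's two ends.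

The barrier comes to 3.8 kcal/mol, the reaction energy to -27.3 kcal/mol.

At the saddle point O4-C2 measures 1.99 Å (bond order 0.28) and C3-O8 measures 2.14 Å (bond order 0.17).

There the two forming bonds have come 22% of their way on the mean; in its class, 91 steps computed alike, the median is 24% and eight of ten lie between 21% and 31%: this step lies at the lower edge of that span, within a point of its end.

Up to a reaction energy of -23.1 kcal/mol, their median, these steps make up the more downhill half, with saddle points at a median of 23%; the other half at 27%: in this class the bonds have come less far at the saddle points of the more downhill steps; this step is of the more downhill half.

Three classes computed alike, in the order of their median reaction energies, each with that median and with the median of how far the bonds have come at its saddle points: a Curtius rearrangement, 205 steps: -47.6 kcal/mol, 34%; this step's class, 91 steps: -23.1 kcal/mol, 24%; a retro-Diels-Alder loss of an alkyne from a 7-oxanorbornadiene to a furan, 181 steps: +11.1 kcal/mol, 60%.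

In this step's class the bonds have come within 7 points of the class's median in eight of ten or more of the steps: so much to allow for on a next step of the class; less far the more downhill that next step is. At the more reliable ωB97M-V/def2-TZVP the median reaction energy for the Curtius rearrangement would be about -56 kcal/mol in place of -47.6 kcal/mol.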